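A: The forecaster had the structures, the bonds that change, the level and the medium, and it had no number of the calculation. The step as drawn is `c1coc(/[N:1]=[CH:2]/[CH:5]=[N+:4]=[N-:7])c1>>c1coc(-[n:1]2[n:7][n:4][cH:5][cH:2]2)c1`.

B: What can anyone read off that drawing?

A: An open chain runs N1, C2, C5, N4, N7. N1 and C2 form the imine, N4 and N7 belong to the diazo group, and N1 bears the furan ring. The product carries a five-membered triazole ring beside the furan ring. N1-N7 forms, and that new bond closes the ring.

The step drawn here, read from left to right, is a ring closure of an alpha-diazoimine to a 1,2,3-triazole.

B: What did the forecaster make of the chain?

A: The forecaster reasoned that the lone pair on N1 would bond to the terminal nitrogen N7. It thought that no bond rotation would be needed for the two ends to meet. It expected the closure to be strongly exergonic, with the new triazole ring as the gain.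

B: And the furan ring on N1? What height of barrier did that leave?

A: The forecaster expected the furyl group to weaken N1 as a nucleophile only slightly. It judged that the barrier would be of the order of easy ring-chain interconversions.

B: What about the forming bond at the transition state?

A: That bond should be long but clearly forming, short of a nonbonded contact and still distant from the final single bond.

B: And where on the path did it place the saddle point?

A: The forecaster concluded that a strongly exergonic step with that barrier would have an early transition state.

B: Then on to the calculation. Which energies are we reading?

A: What follows is free energy (harmonic, 1 atm) at ωB97M-V/def2-TZVP on geometries from B3LYP-D3(BJ)/def2-SVP in the gas phase wherever nothing else is named, with each barrier counted from the minimum at the reactant end of the path. The closure to the triazole carries a reaction energy in free energy (harmonic, 1 atm) between the minima at the two ends of the path at ωB97M-V/def2-TZVP//B3LYP-D3(BJ)/def2-SVP in the gas phase that comes to -14.6 kcal/mol. On the way there, the molecule has to pass a barrier in free energy (harmonic, 1 atm) above the minimum at the reactant end of the path at ωB97M-V/def2-TZVP//B3LYP-D3(BJ)/def2-SVP in the gas phase that comes to 11.4 kcal/mol. The blind forecast of 14.0 kcal/mol for the barrier in free energy (harmonic, 1 atm) above the minimum at the reactant end of the path at ωB97M-V/def2-TZVP//B3LYP-D3(BJ)/def2-SVP in the gas phase came out 2.6 kcal/mol too high.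

B: How long is the finished bond, and how long the forming one?

A: The optimised structures have N1-N7 measuring 1.36 Å at the product end of the path and N1-N7 measuring 2.12 Å at the transition state. The forecast of 2.05 Å for N1-N7 came out 0.07 Å too short, which counts as a hit.

B: How far has the electronic reorganisation come at that point?

A: The charges are IAO charges and the bond orders are of Wiberg's kind, in the IAO basis, at B3LYP-D3(BJ)/def2-SVP. For the nitrogen bearing the furan ring, the calculation sets a charge of -0.31 e on N1 at the reactant end of the path beside a charge of -0.23 e on N1 at the transition state. The terminal nitrogen shows a charge of -0.07 e on N7 at the reactant end of the path and a charge of -0.04 e on N7 at the transition state. The ring-closing contact has an N1-N7 bond order of 0.40. Along the chain the calculation has a C2-C5 bond order of 1.29, an N1-C2 bond order of 1.56 and an N4-N7 bond order of 2.15.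

B: And in terms of progress along the new bond?

A: N1-N7 has covered 29% of the way to its product bond order. The blind forecast that the transition state would be early holds: the saddle point is early.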